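Notes to self on the borane adduct and the carbonyl. Reading the drawing: `[BH3-:4][NH3+:2]` is a boron joined to a nitrogen, with B4 carrying three hydrogens and a negative formal charge, and N2 carrying three hydrogens and a positive formal charge. `[CH2:3]=[O:5]` is formaldehyde: C3 carries two hydrogens and a double bond to O5, and O5 carries nothing else. Neither partner has a substituent beyond hydrogen, so there is no other group next to any reacting atom to keep track of.

Written with labels, the step is `[BH3-:4][NH3+:2].[CH2:3]=[O:5]>>[BH2:4][NH2:2].[CH3:3][OH:5]`. Of the three hydrogens on N2, the one that reacts is H2; of the three on B4, it is H4.

Now the right side. `[CH3:3][OH:5]` is methanol: C3 has three hydrogens, the former H4 among them, and O5 has the former H2. `[BH2:4][NH2:2]` keeps B4 and N2 joined, each with two hydrogens left, and the drawing puts no formal charge on either atom. The line between B4 and N2 is drawn single on both sides of the arrow.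

What has to happen, then? The adduct gives up two hydrogens, one from each end, and the carbonyl takes up both. The hydrogen from nitrogen ends on oxygen, and the hydrogen from boron ends on carbon. That makes two bonds broken and two formed, and the carbon-oxygen double bond of the carbonyl becomes a single bond. The calculation treats all of this as one step, with one saddle point between the paired partners and the products. What I want from it is how high that saddle point lies.

Each number in a solvent rests on single points at the gas-phase geometries, in electronic energy at B3LYP-D3(BJ)/def2-SVP, and is set against the gas phase; the barrier is counted from the complex of the two partners; up to 0.5 kcal/mol counts as about the same.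

The calculation gives a barrier of 7.8 kcal/mol in the gas phase.

For acetonitrile, the conductor-like model raises the barrier by 3.1 kcal/mol; SMD raises it by 3.6 kcal/mol.

For toluene, the conductor-like model raises the barrier by 1.7 kcal/mol; SMD raises it by 1.2 kcal/mol.

Acetonitrile leaves the barrier 1.4 kcal/mol above where toluene leaves it, both in the conductor-like model.

Charges are IAO charges.

The named atoms are B4, N2, H4 and H2 of the adduct and C3 and O5 of the carbonyl: H2-N2 and B4-H4 break, H2-O5 and H4-C3 form, and C3-O5 drops to a single bond.

At the transition state the named atoms bear about as much charge, signs aside, as at the reactant end of the path.

In every 100 steps computed alike whose named atoms bear about as much charge, signs aside, at the transition state, acetonitrile in the conductor-like model lowers the barrier in 51, raises it in 16 and leaves it about the same in 33: this step belongs to the 16 with the higher barrier; in SMD acetonitrile raises this step's barrier.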